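`O=c1o[cH:7][cH:1][cH:4][cH:3]1.Cc1ccc([CH:9]=[CH2:8])cc1>>Cc1ccc([C@H:9]2[C@@H:3]3C(=O)O[C@@H:7]([CH:1]=[CH:4]3)[CH2:8]2)cc1`

`O=c1o[cH:7][cH:1][cH:4][cH:3]1.C[Se][CH:9]=[CH2:8]>>C[Se][C@H:9]1[C@@H:3]2C(=O)O[C@@H:7]([CH:1]=[CH:4]2)[CH2:8]1`

Read from left to right, both reactions drawn here are of one class: each is a Diels-Alder reaction of a 2-pyrone with an alkene.

Single change between the two drawings: the group on C9. In the 4-methylphenyl member, C9 carries a benzene ring with a methyl group para to the point of attachment. In the methylseleno member, C9 carries a selenium atom that in turn bears a methyl group. This group sits directly on a reacting atom: C9 is one of the two alkene carbons, and C8, the other one, is a methylene end with no substituent in either member.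

The partner is the same pyrone in both. It is a six-membered ring with one ring oxygen and a carbonyl carbon next to that oxygen. Its diene runs C3, C4, C1, C7, with C3 attached to the carbonyl carbon and C7 to the ring oxygen.

Two new bonds form in the same step, for both members: C3-C9 and C7-C8. Nothing breaks outright. C3-C4, C1-C7 and C9-C8 each drops to a single bond, and C4-C1 rises to a double bond.

Each product is a bridged bicycle with C3 and C7 as bridgeheads, linked by three bridges of two atoms each: the lactone unit, C4-C1 and C9-C8. The carbonyl and the ring oxygen stay in place. The varied group ends up on C9, next to bridgehead C3, and C8 is a methylene beside bridgehead C7.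

Every barrier below is an electronic energy at B3LYP-D3(BJ)/def2-SVP; both media use one set of geometries, optimised in the gas phase; for either member a barrier is the height above the separated molecules; at 1.0 kcal/mol or less a gap counts as too close to call.

In the gas phase, the 4-methylphenyl member has a barrier of 13.3 kcal/mol and the methylseleno member one of 15.2 kcal/mol; the gap is 1.9 kcal/mol, and the lower barrier is the 4-methylphenyl member's.

In a conductor-like polarizable continuum model of toluene one finds a barrier of 13.3 kcal/mol for the 4-methylphenyl member and of 15.0 kcal/mol for the methylseleno member; between the two lies a gap of 1.7 kcal/mol, the 4-methylphenyl member being the lower.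

Going from the gas phase to the conductor-like model of toluene, the barrier of the 4-methylphenyl member moves by 0.0 kcal/mol, that of the methylseleno member by -0.2 kcal/mol; taken as the methylseleno member's barrier less the 4-methylphenyl member's, the gap is +1.9 kcal/mol in the gas phase and +1.7 kcal/mol in the conductor-like model of toluene, a move of 0.2 kcal/mol.

For the 183 pairs counted in this class, which 132 reactions make up, barriers move by 0.3 kcal/mol in the median, gaps by 0.3 kcal/mol, each taken without its sign; in eight of ten pairs the gap moves by 0.6 kcal/mol at most; the order that is called in the gas phase, in 132 pairs, stands in the conductor-like model of toluene in 124, is turned round in none and is too close to call in 8; the count takes in this pair too.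

If a further pair of this class is in question, what the gap is in the gas phase serves as the estimate in the conductor-like model of toluene, and eight of ten stay within 0.6 kcal/mol of that; a barrier by itself moves by 0.3 kcal/mol in the median, no further than a gap (0.3 kcal/mol); the 0.6 kcal/mol comes from the spread of the gaps' moves and says nothing of the error of the continuum model.

The gap of this pair moves by 0.2 kcal/mol, which lies within the 0.6 kcal/mol that covers eight cases of ten; the pair's order holds: the 4-methylphenyl member has the lower barrier in the gas phase and in the conductor-like model of toluene.

How often such an estimate holds was counted on some computed cases of the class; for further cases it may hold less often.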